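The bonds I have to make and break are all in this drawing: `N#C[c:8]1[cH:7][cH:1]o[cH:2]1.C[C:4](c1ncco1)=[S:9]>>C[C@:4]1(c2ncco2)[C@H:1]2O[C@H:2]([C:8](C#N)=[CH:7]2)[S:9]1`. Two new bonds form, C1-C4 and C2-S9. C4-S9 drops to a single bond, C1-C7 and C8-C2 drop to single bonds, and C7-C8 rises to a double bond. The ring oxygen stays bonded to both C1 and C2, so it ends up as a bridge in the product. As drawn, from left to right, this step is a hetero-Diels-Alder reaction of a diene with a thiocarbonyl compound. In the calculation the reacting atoms at the transition state form a ring of six atoms, and the shape is exo.

Before I plan around this step, I want one number: how high is the barrier? And when someone quotes that number, what exactly has been counted, and how far does it move with that choice?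

Here the level is ωB97M-V/def2-TZVP//B3LYP-D3(BJ)/def2-SVP in the gas phase, energies are told in electronic energy and a barrier is measured from the separated molecules, save where something else is named. On that footing the saddle point has a barrier that comes to 12.6 kcal/mol above the separated molecules, in electronic energy at ωB97M-V/def2-TZVP//B3LYP-D3(BJ)/def2-SVP in the gas phase. Now I go through the other kinds of energy one at a time. First comes a barrier that comes to 13.7 kcal/mol above the separated molecules, in electronic energy with zero-point energy at ωB97M-V/def2-TZVP//B3LYP-D3(BJ)/def2-SVP in the gas phase. Enthalpy then gives a barrier that comes to 13.1 kcal/mol above the separated molecules, in enthalpy at ωB97M-V/def2-TZVP//B3LYP-D3(BJ)/def2-SVP in the gas phase. With free energy the calculation has a barrier that comes to 27.3 kcal/mol above the separated molecules, in free energy (harmonic, 1 atm) at ωB97M-V/def2-TZVP//B3LYP-D3(BJ)/def2-SVP in the gas phase. Changing the treatment of the low modes leaves a barrier that comes to 28.0 kcal/mol above the separated molecules, in free energy (low modes after Grimme, 1 atm) at ωB97M-V/def2-TZVP//B3LYP-D3(BJ)/def2-SVP in the gas phase. The standard state of a free energy for dissolved molecules is a fixed reference concentration of every species, in place of a reference pressure. On that scale the harmonic treatment brings a barrier that comes to 25.4 kcal/mol above the separated molecules, in free energy (harmonic, 1 M) at ωB97M-V/def2-TZVP//B3LYP-D3(BJ)/def2-SVP in the gas phase. The low-mode treatment brings a barrier that comes to 26.1 kcal/mol above the separated molecules, in free energy (low modes after Grimme, 1 M) at ωB97M-V/def2-TZVP//B3LYP-D3(BJ)/def2-SVP in the gas phase.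

Next, the method. The geometries stay put, and only the energy calculation is swapped. The barrier in electronic energy above the separated molecules in the gas phase, always with the saddle point and the minima on both sides as optimised at B3LYP-D3(BJ)/def2-SVP, comes to 10.1 kcal/mol at B3LYP-D3(BJ)/def2-SVP, 10.6 kcal/mol at B3LYP-D3(BJ)/6-31G(d), 10.8 kcal/mol at M06-2X/6-31G(d), 16.1 kcal/mol at ωB97X-D/def2-TZVP and 12.6 kcal/mol at ωB97M-V/def2-TZVP. Against the geometry's own method, in electronic energy in the gas phase, the change from B3LYP-D3(BJ)/def2-SVP to B3LYP-D3(BJ)/6-31G(d)//B3LYP-D3(BJ)/def2-SVP moves the barrier, counted from the separated molecules, by 0.5 kcal/mol: the two values count as about the same; likewise, in electronic energy in the gas phase, the change from B3LYP-D3(BJ)/def2-SVP to M06-2X/6-31G(d)//B3LYP-D3(BJ)/def2-SVP moves the barrier, counted from the separated molecules, by 0.7 kcal/mol: the two values count as about the same. For the third comparison, in electronic energy in the gas phase, the change from B3LYP-D3(BJ)/def2-SVP to ωB97X-D/def2-TZVP//B3LYP-D3(BJ)/def2-SVP raises the barrier, counted from the separated molecules, by 6.0 kcal/mol.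

Last comes the solvent, a choice I make myself when I set up the flask. Two continuum models cover each of two solvents. For the first solvent, at B3LYP-D3(BJ)/def2-SVP, in electronic energy, a conductor-like polarizable continuum model of acetonitrile in place of the gas phase moves the barrier, counted from the separated molecules, by 0.5 kcal/mol: the two values count as about the same, and at B3LYP-D3(BJ)/def2-SVP, in electronic energy, the SMD (solvation model based on density) continuum model of acetonitrile in place of the gas phase moves the barrier, counted from the separated molecules, by 0.4 kcal/mol: the two values count as about the same. For the second solvent, at B3LYP-D3(BJ)/def2-SVP, in electronic energy, a conductor-like polarizable continuum model of toluene in place of the gas phase moves the barrier, counted from the separated molecules, by 0.3 kcal/mol: the two values count as about the same, and at B3LYP-D3(BJ)/def2-SVP, in electronic energy, the SMD (solvation model based on density) continuum model of toluene in place of the gas phase moves the barrier, counted from the separated molecules, by 0.9 kcal/mol: the two values count as about the same.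

Where does the step lead? The path ends with a 3.3 kcal/mol reaction energy between the minima at the two ends of the path, in electronic energy at B3LYP-D3(BJ)/def2-SVP in the gas phase. The same path has a -4.1 kcal/mol reaction energy between the minima at the two ends of the path, in electronic energy at ωB97M-V/def2-TZVP//B3LYP-D3(BJ)/def2-SVP in the gas phase.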